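Question: for the cycloaddition `C1[CH:9]=[CH:8][CH:6]=[CH:7]1.O=C/[CH:3]=[CH:5]/c1ccco1>>O=C[C@@H:3]1[C@H:9]2C[C@H:7]([CH:6]=[CH:8]2)[C@H:5]1c1ccco1`, how high is the barrier, and what does it come to when the level of theory is changed on the same set of optimised structures?

Answer: two new bonds have to be made, C9-C3 and C7-C5. Nothing is broken outright. C9 and C7 are the two ends of the diene unit in the five-membered ring of `[CH:8]1=[CH:9]C[CH:7]=[CH:6]1`, and C3 and C5 are the two alkene carbons of `O=C/[CH:3]=[CH:5]/c1ccco1`. C3 carries the aldehyde group and C5 carries the furyl group. Within the diene, C9-C8 drops to a single bond and C6-C7 drops to a single bond, while C8-C6 rises to a double bond. In the other molecule, C3-C5 drops to a single bond. The product is the bicyclic aldehyde `O=C[C@H]1[C@H](c2ccco2)[C@H]2C=C[C@@H]1C2`.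

At the saddle point the reacting atoms form a ring of six atoms, and its shape is endo, with the aldehyde carbonyl group s-cis to the reacting C3-C5 double bond. The saddle point and the minima on both sides were optimised at B3LYP-D3(BJ)/def2-SVP in the gas phase; every other level is a single point on those structures.

How high is the climb to this saddle point, and what does the step give back? As a convention, barriers are counted from the separated molecules; unless something else is named they are given in electronic energy, in the gas phase, at B3LYP-D3(BJ)/def2-SVP. The geometry's own level yields a barrier of 10.1 kcal/mol in electronic energy above the separated molecules at B3LYP-D3(BJ)/def2-SVP in the gas phase. For the whole step it yields a reaction energy of -19.0 kcal/mol in electronic energy between the separate, relaxed molecules of the two sides at B3LYP-D3(BJ)/def2-SVP in the gas phase.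

What do the other levels make of the same structures? The levels with the same basis set as the geometry come next. One of them returns a barrier of 6.9 kcal/mol in electronic energy above the separated molecules at PBE0-D3(BJ)/def2-SVP//B3LYP-D3(BJ)/def2-SVP in the gas phase; set against B3LYP-D3(BJ)/def2-SVP, PBE0-D3(BJ)/def2-SVP//B3LYP-D3(BJ)/def2-SVP lowers the barrier, counted from the separated molecules, by 3.2 kcal/mol, both in electronic energy in the gas phase. The second of them is taken by its shift: set against B3LYP-D3(BJ)/def2-SVP, ωB97X-D/def2-SVP//B3LYP-D3(BJ)/def2-SVP raises the barrier, counted from the separated molecules, by 2.4 kcal/mol, both in electronic energy in the gas phase.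

Then come the two levels with other basis sets. The calculation finds a barrier of 11.2 kcal/mol in electronic energy above the separated molecules at PBE0-D3(BJ)/def2-TZVP//B3LYP-D3(BJ)/def2-SVP in the gas phase, and set against B3LYP-D3(BJ)/def2-SVP, PBE0-D3(BJ)/def2-TZVP//B3LYP-D3(BJ)/def2-SVP raises the barrier, counted from the separated molecules, by 1.1 kcal/mol, both in electronic energy in the gas phase. The remaining level has a barrier of 12.3 kcal/mol in electronic energy above the separated molecules at M06-2X/6-311+G(d,p)//B3LYP-D3(BJ)/def2-SVP in the gas phase; set against B3LYP-D3(BJ)/def2-SVP, M06-2X/6-311+G(d,p)//B3LYP-D3(BJ)/def2-SVP raises the barrier, counted from the separated molecules, by 2.2 kcal/mol, both in electronic energy in the gas phase.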